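`[F:4][C:9][F:6].COc1ccccc1C(C)(C)[C:2]#[CH:5]`

Look at what is drawn before you calculate anything. Difluorocarbene, `[F:4][C:9][F:6]`, meets a terminal alkyne, and its carbon C9 must bond to both alkyne carbons: C9-C5 and C9-C2 form, and a three-membered ring closes. C5 carries a hydrogen. C2 carries a quaternary carbon with two methyl groups and an aryl ring. The two members are the 2-methoxyphenyl alkyne, `[CH:5]#[C:2]C(C)(C)c1ccccc1OC`, and the 4-methoxyphenyl alkyne, `C#CC(C)(C)c1ccc(OC)cc1`.

Where does the change sit? On the aryl ring, away from both reacting atoms, with the quaternary carbon between the ring and C2. In the 2-methoxyphenyl member the methoxy group stands on the ring carbon next to the one bearing the quaternary carbon. In the 4-methoxyphenyl member it stands opposite that carbon.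

What would you guess from this alone? The forecaster reasoned that the quaternary carbon should insulate the triple bond from the ring. The position of the methoxy group would then have very little influence through the bonds. Any difference would have to come through space, and the forecaster judged those effects to be small. The forecaster concluded that the two barriers should come out about the same.

Barriers are counted from the separated molecules; unless something else is named they are given in electronic energy, in the gas phase, at ωB97M-V/def2-TZVP//B3LYP-D3(BJ)/def2-SVP. The blind forecast that the two barriers would come out about the same does not hold: the barrier in electronic energy above the separated molecules at ωB97M-V/def2-TZVP//B3LYP-D3(BJ)/def2-SVP in the gas phase for the 2-methoxyphenyl member, 10.8 kcal/mol, is lower than that for the 4-methoxyphenyl member, 12.3 kcal/mol. Now the gap between the two: the barrier in electronic energy above the separated molecules at ωB97M-V/def2-TZVP//B3LYP-D3(BJ)/def2-SVP in the gas phase of the 4-methoxyphenyl member lies 1.5 kcal/mol above that of the 2-methoxyphenyl member. The blind forecast of 0.4 kcal/mol for the gap between the two barriers in electronic energy above the separated molecules at ωB97M-V/def2-TZVP//B3LYP-D3(BJ)/def2-SVP in the gas phase came out 1.1 kcal/mol too small.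

Now to the transition states. Begin at C2, the alkyne carbon joined to the quaternary carbon. The bond to ask about there is C9-C2. The bond orders are of Wiberg's kind, in the IAO basis, at B3LYP-D3(BJ)/def2-SVP. The two members are about the same in the C9-C2 distance, the share of its change in bond order that C9-C5 has made and the share of its change in bond order that C9-C2 has made, all at the transition state.

Then the terminal carbon: C9-C5 at the transition state of the 2-methoxyphenyl member, 2.52 Å, is longer than that bond at the transition state of the 4-methoxyphenyl member, 2.48 Å. How do the two distances compare inside each structure? In one member, C9-C2 at the transition state of the 2-methoxyphenyl member, 1.97 Å, is shorter than C9-C5, 2.52 Å, and in the other, C9-C5 at the transition state of the 4-methoxyphenyl member, 2.48 Å, is longer than C9-C2, 1.96 Å.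

Where on the path do these structures sit? The transition state is early in both members.

And where does the step end? The reaction energy in electronic energy between the separate, relaxed molecules of the two sides at ωB97M-V/def2-TZVP//B3LYP-D3(BJ)/def2-SVP in the gas phase for the 2-methoxyphenyl member, -52.7 kcal/mol, is lower than that for the 4-methoxyphenyl member, -51.2 kcal/mol.

What do the barriers look like with the method behind the geometries? The barrier in electronic energy above the separated molecules at B3LYP-D3(BJ)/def2-SVP in the gas phase for the 4-methoxyphenyl member, 5.8 kcal/mol, is higher than that for the 2-methoxyphenyl member, 4.0 kcal/mol.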